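Look at the two molecules before you think of any energy. The diene `Cl[C:8]1=[CH:6]CC[CH:9]=[CH:4]1` is a six-membered ring, and chlorine sits on C8, an inner carbon of the diene; the ends are C6 and C9. The other molecule, `[CH2:7]=[CH:5]C=O`, carries an aldehyde group on C5, next to the methylene end C7. Which bonds must change? C6-C7 forms and C9-C5 forms, while C8-C4 rises to a double bond. C6-C8, C4-C9 and C7-C5 each drop to a single bond. The reacting atoms close a ring of six at the endo transition state, where the aldehyde's carbonyl group is s-cis to the reacting C7-C5 double bond, and the product is `O=C[C@H]1C[C@@H]2CC[C@H]1C=C2Cl`.

What would you say about the climb from the drawings alone? The forecaster reasoned that the aldehyde group should pull down the empty orbital of its double bond and bring it closer to the filled orbital of the diene. It thought that the chlorine would do hardly anything beyond a mild inductive pull against that help. The forecaster argued that a cyclic diene should already have the reactive shape, so the barrier was expected to lie below that of a plain open-chain pair. For the reaction energy it reasoned that trading two pi bonds for two sigma bonds should release a good deal of energy.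

Now you need a convention: unless something else is named, an energy here is an electronic energy at ωB97M-V/def2-TZVP on geometries from B3LYP-D3(BJ)/def2-SVP in the gas phase, and a barrier is counted from the separated molecules. For this saddle point the calculation gives a barrier in electronic energy above the separated molecules at ωB97M-V/def2-TZVP//B3LYP-D3(BJ)/def2-SVP in the gas phase that comes to 17.0 kcal/mol. On the climb, the blind forecast of 17.0 kcal/mol for the barrier in electronic energy above the separated molecules at ωB97M-V/def2-TZVP//B3LYP-D3(BJ)/def2-SVP in the gas phase came out exactly right, which counts as a hit. The other side of the path has a reaction energy in electronic energy between the separate, relaxed molecules of the two sides at ωB97M-V/def2-TZVP//B3LYP-D3(BJ)/def2-SVP in the gas phase that comes to -38.3 kcal/mol. The blind forecast of -31.0 kcal/mol for the reaction energy in electronic energy between the separate, relaxed molecules of the two sides at ωB97M-V/def2-TZVP//B3LYP-D3(BJ)/def2-SVP in the gas phase came out 7.3 kcal/mol too high.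

From where else can you count? The two partners form a complex on the way in, and from there you find a barrier in electronic energy above the complex of the two partners at ωB97M-V/def2-TZVP//B3LYP-D3(BJ)/def2-SVP in the gas phase that comes to 18.6 kcal/mol. At the level of the geometry itself, counted from the complex of the two partners the barrier in electronic energy at B3LYP-D3(BJ)/def2-SVP in the gas phase is 4.3 kcal/mol higher than counted from the separated molecules. The depth of the complex is no sharp number here: in a double-zeta basis close partners borrow each other's basis functions, and that lowers both the complex and the transition state by a few kcal/mol against the separated molecules.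

What do other levels make of the same structures? Side by side, keeping the structures of the saddle point and of the minima on both sides as B3LYP-D3(BJ)/def2-SVP gave them, the barrier in electronic energy above the separated molecules in the gas phase is 9.1 kcal/mol at B3LYP-D3(BJ)/def2-SVP, 20.0 kcal/mol at B3LYP/6-31G(d), 9.5 kcal/mol at B3LYP-D3(BJ)/6-31G(d), 16.1 kcal/mol at M06-2X/def2-TZVP and 17.0 kcal/mol at ωB97M-V/def2-TZVP. Take the shifts one at a time: going from B3LYP-D3(BJ)/def2-SVP to B3LYP/6-31G(d)//B3LYP-D3(BJ)/def2-SVP, in electronic energy in the gas phase, raises the barrier, counted from the separated molecules, by 11.0 kcal/mol. With the same basis and the other functional of that pair, going from B3LYP-D3(BJ)/def2-SVP to B3LYP-D3(BJ)/6-31G(d)//B3LYP-D3(BJ)/def2-SVP, in electronic energy in the gas phase, moves the barrier, counted from the separated molecules, by 0.4 kcal/mol, which counts as about the same. And for the remaining one, going from B3LYP-D3(BJ)/def2-SVP to M06-2X/def2-TZVP//B3LYP-D3(BJ)/def2-SVP, in electronic energy in the gas phase, raises the barrier, counted from the separated molecules, by 7.1 kcal/mol.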